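The question is what this step makes and loses between its labelled atoms, and where its result stands among the steps of its class.

The groups on and next to the reacting atoms can be read from the drawn reaction: `N#Cc1ccc([C:2]#[N+:3][CH2-:9])cc1.Fc1cc(F)cc([C:7]#[N:1])c1>>N#Cc1ccc([C:2]2=[N:3][CH2:9][N:1]=[C:7]2c2cc(F)cc(F)c2)cc1`.

As drawn, from left to right, this step is a 1,3-dipolar cycloaddition of a nitrile ylide to a cyano group.

In the ylide `[CH2-:9][N+:3]#[C:2]c1ccc(C#N)cc1`, C2 carries a benzene ring with a cyano group para to it. C2 is joined by a triple bond to N3, which bears a formal positive charge. On its other side N3 is bonded to C9, a methylene carbon with a formal negative charge.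

The other reactant, `[N:1]#[C:7]c1cc(F)cc(F)c1`, reacts at its cyano group, where C7 is joined by a triple bond to N1. C7 carries a benzene ring with two fluorine atoms, each meta to C7, and N1 is bonded to C7 alone.

The right side is one molecule, `N#Cc1ccc([C:2]2=[N:3][CH2:9][N:1]=[C:7]2c2cc(F)cc(F)c2)cc1`. It holds a five-membered ring. Its members, in order, are C2, N3, C9, N1 and C7.

Two bonds form. The new bond C2-C7 joins the carbon of the ylide's triple bond to the cyano carbon, and the new bond C9-N1 joins the methylene carbon to the cyano nitrogen. No pair of atoms joined on the left comes apart. C7-N1 is drawn triple on the left and double on the right, and the ylide's triple bond likewise appears as a double bond in the ring.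

C2 and C7 are ring neighbours, each bearing its benzene ring. C9 now stands as a methylene carbon between N3 and N1, and the product is drawn neutral, with formal charges on neither nitrogen nor carbon.

The comparison is of electronic energies in the gas phase; by reaction energy is meant the difference between the separate, relaxed molecules of the two sides; both levels are run on one set of geometries, from B3LYP-D3(BJ)/def2-SVP.

The reaction energy of this step is -61.9 kcal/mol at B3LYP-D3(BJ)/def2-SVP, -56.3 kcal/mol at B3LYP-D3(BJ)/def2-TZVP; that is a shift of +5.6 kcal/mol.

Within the class, over 54 counted steps, the same change of level shifts the reaction energy by +6.1 kcal/mol in the median, by +5.5 kcal/mol to +6.6 kcal/mol in eight of ten; this step, not one of those counted, lies inside that span.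

For a further step in this class, its reaction energy at B3LYP-D3(BJ)/def2-SVP plus 6.1 kcal/mol stands for the one at B3LYP-D3(BJ)/def2-TZVP, allowing 0.6 kcal/mol, that span's farthest reach from its median; the margin is on the shift between the two levels alone, not on how accurate either level is.

Worked on this step, -61.9 kcal/mol plus 6.1 kcal/mol makes -55.8 kcal/mol; at B3LYP-D3(BJ)/def2-TZVP the calculation gives -56.3 kcal/mol, a gap of 0.5 kcal/mol, inside the margin; if the 6.1 kcal/mol is left out, the gap comes to 5.6 kcal/mol. B3LYP-D3(BJ)/def2-TZVP puts this step's reaction energy too high: on the same geometries ωB97M-V/def2-TZVP gives -65.8 kcal/mol.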